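How high a climb does this step demand? Read the reaction as drawn: `C1CCCC([C@@H]2c3c(cccc3)CC[N:6]2CCC(NO)=O)C1.c1(ccc(cc1)F)[CH2:2][Br:7]>>O=C(CC[N@@+:6]1([CH2:2]c2ccc(F)cc2)CCc2ccccc2[C@H]1C1CCCCC1)NO.[Br-:7]`. In kind, the step is an SN2 attack on an alkyl halide by a tertiary amine.

Which bonds change? N6-C2 forms and C2-Br7 breaks, and Br7 appears in the product as bromide. What sits on the reacting atoms? Begin with the substrate. N6 carries three carbons: a ring methylene, a ring carbon bearing a cyclohexyl group and a benzene ring, and a chain of two methylene groups leading to a hydroxamic acid group. The nitrogen-containing ring of the substrate is six-membered and fused to a benzene ring. Now the other partner: C2 is a methylene group bonded to Br7 and to a benzene ring that bears fluorine para to C2. In the product, N6 has four carbon neighbours and a formal positive charge.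

So how long are the two bonds at the saddle point? Set the pictures side by side. Take a C2-Br7 distance of 1.98 Å in the path's first minimum. Next comes lengths of 2.12 Å for N6-C2 and 2.59 Å for C2-Br7 in the transition structure, and then an N6-C2 distance of 1.54 Å at the product end.

How far has each bond changed at the saddle point? Here, GFN2-xTB gave both the charges and the Wiberg bond orders. You find N6-C2 with a bond order of 0.30 at the transition state and C2-Br7 with a bond order of 0.46.

Which partner gives up charge, and which takes it? The substrate has given up charge at the saddle point, and the fluorobenzyl bromide has taken up charge at the saddle point.

Now the energy. OrbMol v2 (a neural network potential) gave both geometries and energies. For what comes next, counting starts at the partners' complex, with gas-phase electronic energy, save where noted. The calculation gives this step a barrier of 29.5 kcal/mol. The barrier is that of one initial conformer. The potential was fitted to ωB97M-V in def2-TZVPD.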